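What sits on the reacting atoms? On the left of `CC(C)C[S@:3]([CH2:1][CH:9]=[CH2:6])=[O:7]>>CC(C)C[S:3][O:7][CH2:6][CH:9]=[CH2:1]`, sulfur S3 carries three partners: the oxygen O7, an isobutyl group and an allyl chain. The isobutyl group is bound to S3 through a methylene carbon, and the next carbon along is its branch point, with two methyl groups on it. The allyl chain is bound to S3 through C1. S3 is drawn as a stereocentre.

What sits on the three carbons of the chain? C1 is a methylene carbon joined to S3 and to C9. C9 bears one hydrogen and is drawn with a double bond to C6. C6 is a terminal methylene carbon with two hydrogens. None of these three carbons carries any group other than hydrogen, apart from the bond of C1 to sulfur. O7 is bound to S3 alone and bears no other group.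

What kind of step is this?

The step drawn here, read from left to right, is a [2,3]-sigmatropic rearrangement of an allylic sulfoxide or selenoxide (the Mislow-Evans type).

Which bonds form and which break? One bond forms and one breaks. The new bond is C6-O7, which joins the oxygen to the terminal carbon of the chain. C1-S3 breaks, and this takes the chain off sulfur at the carbon where it was attached.

What happens to the bonds that stay? S3-O7 drops to a single bond. C6-C9 drops to a single bond as well, and C9-C1 rises to a double bond. The double bond of the chain now stands at its other end.

What does the product look like? In `[CH2:1]=[CH:9][CH2:6][O:7][S:3]CC(C)C` sulfur has two partners, the isobutyl group and O7. O7 links S3 to C6, and C6 is now a methylene carbon bound to oxygen and to C9. The chain ends in C1, a terminal methylene carbon with two hydrogens. The isobutyl group stays on S3 throughout, and none of its bonds is among those that change. The product is drawn with no stereocentre.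

Which atoms take part in the change? At the saddle point the reacting atoms S3, C1, C9, C6 and O7 form a ring of five atoms.

At B3LYP-D3(BJ)/def2-SVP in the gas phase: electronic energies, counted from the minimum at the reactant end of the path; a bond's progress is the share made of its change in Wiberg bond order between the path's two ends. This step's barrier is 13.0 kcal/mol and its reaction energy -9.8 kcal/mol. The saddle point has C6-O7 at 2.07 Å (bond order 0.36) and C1-S3 at 2.46 Å (bond order 0.36).

At the saddle point the two forming and breaking bonds have come 46% of their way on the mean; its class, 96 steps computed alike, has a median of 45%, with eight of ten from 39% to 49%: this step lies inside that span. Of these steps the half with a reaction energy of -10.2 kcal/mol or under has its saddle points at a median of 43%, the other half at 47%: in this class the bonds have come less far at the saddle points of the more downhill steps; this step is of the less downhill half. The 154 classes computed alike, cut in three by their median reaction energies: in the most downhill third (-108.0 kcal/mol to -35.0 kcal/mol) the classes' saddle points lie at a median of 26%, in the middle third at 39%, in the third at the uphill end (-10.0 kcal/mol to +38.3 kcal/mol) at 51%; this step's class, at -10.2 kcal/mol, is of the middle third; for related steps textbooks know this direction, the more downhill the earlier the saddle point, as the Hammond postulate. In this step's class the bonds have come within 6 points of the class's median in eight of ten or more of the steps: so much to allow for on a next step of the class; less far the more downhill that next step is. The def2-SVP basis is too small for the bonds of oxidised sulfur. On the same geometries the more reliable ωB97M-V/def2-TZVP gives this step a barrier of 25.4 kcal/mol and a reaction energy of +0.4 kcal/mol. At ωB97M-V/def2-TZVP the median reaction energy for this step's class would be about -1 kcal/mol in place of -10.2 kcal/mol. In solution an allylic sulfoxide is as a rule more stable than its sulfenate, so that rearrangement usually runs slightly uphill.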